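Take the reaction as drawn, and keep your eye on the labels: `O=[C:8]1[CH:4]=[CH:9][C@H:2]1c1ccco1>>O=[C:8]=[CH:4]/[CH:9]=[CH:2]/c1ccco1`. What sits on the reacting atoms? You find a furan ring on C2, joined through the ring carbon next to the furan oxygen, and beside it a single hydrogen. C8 bears the carbonyl oxygen and no hydrogen, while C4 and C9 carry one hydrogen each. The step drawn here, read from left to right, is an electrocyclic ring opening of a cyclobutenone to a vinylketene. What is the molecule on the left? It is a four-membered ring of C8, C4, C9 and C2, a ketone at C8 with a double bond between C4 and C9, and C2 is drawn as a stereocentre. And on the right? You have an open chain, with the furan ring at one end and the oxygen at the other. Which bond is gone? C8-C2 breaks, and the ring is open. No two atoms that stand apart on the left are newly joined on the right. What becomes of the bonds in the chain? C8-C4 rises to a double bond, and C8 now carries two double bonds, one to oxygen and one to C4. C9-C2 rises to a double bond, drawn trans, with C4 and the furan ring on opposite sides of it, and C2 is no longer a stereocentre. C4-C9 drops to a single bond. A reaction energy is the difference between the minima at the two ends of the path; electronic energies in the gas phase are used throughout; one set of geometries, optimised at B3LYP-D3(BJ)/def2-SVP, serves both levels. The reaction energy of this step is -11.1 kcal/mol at B3LYP-D3(BJ)/def2-SVP, -12.9 kcal/mol at B3LYP-D3(BJ)/def2-TZVP; that is a shift of -1.8 kcal/mol. Over 127 counted steps of this class, the median shift is -1.7 kcal/mol and eight of ten fall between -2.2 kcal/mol and -1.0 kcal/mol; this step is among those counted and lies inside that span. As to a further step of the class, its reaction energy at B3LYP-D3(BJ)/def2-SVP less 1.7 kcal/mol stands for the one at B3LYP-D3(BJ)/def2-TZVP, with a margin of 0.7 kcal/mol, as far as that span reaches from the median; that margin is on the change of level alone. On this step: -11.1 kcal/mol less 1.7 kcal/mol gives -12.8 kcal/mol; at B3LYP-D3(BJ)/def2-TZVP the calculation gives -12.9 kcal/mol, a gap of 0.1 kcal/mol, inside the margin.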